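Start with what surrounds the reacting atoms in `Fc1cc(F)cc([C@@H:7]2[CH:3]=[CH:5][CH2:8]O2)c1`. C7 is a ring carbon carrying one hydrogen, H7, and a phenyl ring with two fluorines, each meta to the point of attachment. C7 is also bonded to the ring oxygen on one side and to the alkene carbon C3 on the other. The same oxygen links C7 to C8, so both of these carbons stand directly on oxygen. C8 is a methylene carbon: it bears H8 and a second hydrogen, and its other neighbour is the alkene carbon C5. C3 and C5 each carry one hydrogen, and they share the one double bond of the ring. C7 is a stereocentre as drawn.

The whole step, with its labels, is `Fc1cc(F)cc([C@H:7]2O[CH2:8][CH:5]=[CH:3]2)c1>>Fc1cc(F)cc(-[c:7]2o[cH:8][cH:5][cH:3]2)c1.[H][H]`. As drawn, from left to right, this step is a loss of dihydrogen from a five-membered ring (a 1,4-elimination across the ring).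

The two hydrogens that go are H7 on C7 and H8 on C8, one from each carbon next to the oxygen. Two bonds break, H7-C7 and C8-H8, and one bond forms, H7-H8, which gives `[H][H]`. Three carbon-carbon bonds change within the ring. C3-C5 drops to a single bond. C7-C3 rises to a double bond, and C5-C8 rises to a double bond. Both bonds to the ring oxygen stay as drawn, and so does the bond from C7 to the difluorophenyl group, so all five ring atoms remain in place. The stereocentre at C7 is gone. What is new in `Fc1cc(F)cc(-[c:7]2[cH:3][cH:5][cH:8]o2)c1` is the furan ring with its two double bonds, where C7 bears the difluorophenyl group and C8 bears a single hydrogen.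

In this class one molecule passes through the saddle point; level, geometries and harmonic frequencies: B3LYP-D3(BJ)/def2-SVP; an ideal gas, 298.15 K, 1 atm; barriers count from the reactant at its lowest located minimum. From electronic to Gibbs free energy a barrier adds three changes: zero-point energy, thermal enthalpy, and entropy times minus the temperature. 48.7 kcal/mol in electronic energy, 44.8 kcal/mol in free energy: a correction of -3.9 kcal/mol. In the 159 reactions counted for this class the median correction is -4.1 kcal/mol, four in five from -4.8 kcal/mol to -3.7 kcal/mol; here it lies inside that range. Among these reactions a correction of -4.1 kcal/mol brought the electronic barrier to the one in free energy, within a margin of 0.7 kcal/mol, in at least four cases in five. 48.7 kcal/mol less 4.1 kcal/mol leaves 44.6 kcal/mol; computed: 44.8 kcal/mol; the gap, 0.2 kcal/mol, lies inside the margin.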